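Start with the groups on the reacting atoms in `C[C@H:1]([CH:9]=[CH2:8])[CH2:7][C:2](c1ccccc1)=[CH2:6]>>C/[CH:1]=[CH:9]/[CH2:8][CH2:6][C:2](c1ccccc1)=[CH2:7]`. On the left, C1 carries a methyl group and C2 carries a phenyl ring, while C6, C7, C8 and C9 carry only hydrogens. Read the chain from one end with me: C8 is doubly bonded to C9, C9 is joined to C1, C1 to C7, C7 to C2, and C2 is doubly bonded to C6. You also see that C1 is drawn as a stereocentre on the left.

Now look at the right-hand side. C7 has become the methylene end of a double bond to C2, and C2 still carries the phenyl ring. C1 now sits in a double bond to C9, drawn trans, and it still carries its methyl group. C8 and C6 are now joined.

What must change, then? C8-C6 forms and C1-C7 breaks. C9-C1 rises to a double bond, and so does C7-C2. C8-C9 drops to a single bond, and so does C2-C6. The step drawn here, read from left to right, is a Cope rearrangement. The six reacting atoms form a ring at the transition state, and the shape of that ring is a chair.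

What would you expect from the structures alone? The forecaster reasoned that both ends were all-carbon, so the shift should pass through a single transition state with no intermediate. It concluded that the path would run in one stage.

And the order of the two sigma bonds? The forecaster argued that a phenyl group on the central atom C2 would help the transition state most once C6 and C8 were well bonded. That help was expected to pull C8-C6 ahead of C1-C7. The forecaster judged the methyl group on C1 a weaker influence than the phenyl ring.

How far along should the transition state stand? The forecaster reasoned that trading a terminal alkene for an internal trans alkene would make the step mildly exothermic. It concluded that the transition state should be central.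

And the height of the barrier? The forecaster pictured an unsubstituted parent as its reference. It expected the phenyl ring on C2 to lower that barrier and the methyl group on the breaking bond to lower it a little further. The forecaster concluded with one figure for the barrier.

Now walk the path from the reactant end. Energies are given in electronic energy at B3LYP-D3(BJ)/def2-SVP in the gas phase, unless something else is named, and a barrier is counted from the minimum at the reactant end of the path. By bond order is meant the Wiberg bond order in the IAO basis, by charge the IAO charge.

Which two distances do you watch along the way? You watch C8-C6 and C1-C7. 1% into the stretch of the path in which the bonds change, the electronic energy at B3LYP-D3(BJ)/def2-SVP in the gas phase stands at 10.1 kcal/mol above the minimum at the reactant end of the path; C8-C6 is 2.60 Å long (bond order 0.06), C1-C7 is 1.58 Å long (0.93).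

Where is the top of the climb? The transition state lies at 48% of the stretch of the path in which the bonds change. How high is that top? The calculation puts the climb at a 29.8 kcal/mol barrier in electronic energy above the minimum at the reactant end of the path at B3LYP-D3(BJ)/def2-SVP in the gas phase. Beside it stands a 36.2 kcal/mol barrier in electronic energy above the minimum at the reactant end of the path at ωB97M-V/def2-TZVP//B3LYP-D3(BJ)/def2-SVP in the gas phase. The blind forecast of 29.0 kcal/mol for the barrier in electronic energy above the minimum at the reactant end of the path at B3LYP-D3(BJ)/def2-SVP in the gas phase was 0.8 kcal/mol too low, which counts as a hit. On the placing of that saddle point, the blind forecast that the transition state would be central holds: judged by how far the bond changes have come, the transition state is central.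

Now the question of timing: do the two bonds change as one, or does one run in front? Take the new bond. C8-C6 is half changed at 41% of the stretch of the path in which the bonds change. Turn to the other bond. C1-C7 is half changed at 59% of that stretch. At the transition state, C8-C6 is further along than C1-C7. Concerning the sequence, the blind forecast that C8-C6 would change before C1-C7 along the path holds: along the path C8-C6 changes before C1-C7. The forecast that the path would run in one stage holds: along the path the bonds change in one stage.

What is left to look at beyond the top? You look at the same two bonds, now on the far side of the saddle point. 73% into the stretch of the path in which the bonds change, the electronic energy at B3LYP-D3(BJ)/def2-SVP in the gas phase stands at 21.0 kcal/mol above the minimum at the reactant end of the path; C8-C6 is 1.64 Å long (bond order 0.88), C1-C7 is 2.16 Å long (0.24). The point at 73% of that stretch is not the path's end: its energy stands 23.2 kcal/mol above the minimum at the product end of the path. The step has a -2.2 kcal/mol reaction energy in electronic energy between the minima at the two ends of the path at B3LYP-D3(BJ)/def2-SVP in the gas phase.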